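Let us put the bromo member on the board: `CO[C:8]1=[CH:11][C@H:4]2[C:3](=O)[O:1][C@@H:7]1[C:2](C)=[C:10]2Br`. C3 is the lactone carbonyl carbon, joined to O1 and to the bridgehead C4, and O1 runs on to the other bridgehead, C7. C10 is bonded to C4 and carries the bromine. C2 is bonded to C7 and carries a methyl group. C8 is bonded to C7 as well and carries a methoxy group, and C11 links C8 back to C4.

Now we draw the whole step: `CO[C:8]1=[CH:11][C@H:4]2[C:3](=O)[O:1][C@@H:7]1[C:2](C)=[C:10]2Br>>CO[c:8]1[cH:11][cH:4][c:10](Br)[c:2](C)[cH:7]1.O=[C:3]=[O:1]`. C4-C3 and C7-O1 break, carbon dioxide leaves, and what stays behind is a benzene ring. The second member is `CO[C:8]1=[CH:11][C@@H:4]2[C:3](=O)[O:1][C@H:7]1[C:2](C)=[C:10]2OC`, and we see the same skeleton with a methoxy group on C10 in place of the bromine. The one change stands on C10. That atom gives up no bond of its own as drawn, and it sits next to C4, the bridgehead that parts from C3. Through C2 it also reaches C7, the bridgehead that parts from O1.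

What should that do to the barrier? The forecaster reasoned that positive character would build at C7 and spread over the ring taking shape. It argued that this charge would reach C10 through C2. It reasoned that the methoxy oxygen would stabilise this charge with a lone pair. It thought that bromine would donate a lone pair more weakly and would pull electron density away inductively. The forecaster expected the methoxy member to have the lower barrier. The forecaster reasoned that the effect would pass along a conjugated path and would act on the breaking bonds only indirectly, and it guessed a figure for the gap from this.

Unless something else is named, an energy here is an electronic energy at ωB97M-V/def2-TZVP on geometries from B3LYP-D3(BJ)/def2-SVP in the gas phase, and a barrier is counted from the reactant at its lowest located minimum. On the direction of the effect, the blind forecast that the methoxy member would have the lower barrier holds: the barrier in electronic energy above the reactant at its lowest located minimum at ωB97M-V/def2-TZVP//B3LYP-D3(BJ)/def2-SVP in the gas phase for the bromo member, 23.1 kcal/mol, is higher than that for the methoxy member, 17.1 kcal/mol. Now the size of the gap: the blind forecast of 2.0 kcal/mol for the gap by which the methoxy member would lie below the other, both barriers taken in electronic energy above the reactant at its lowest located minimum at ωB97M-V/def2-TZVP//B3LYP-D3(BJ)/def2-SVP in the gas phase, came out 4.0 kcal/mol too small. Member against member, the barrier in electronic energy above the reactant at its lowest located minimum at ωB97M-V/def2-TZVP//B3LYP-D3(BJ)/def2-SVP in the gas phase of the bromo member lies 6.0 kcal/mol above that of the methoxy member.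

We turn to the two transition states. By bond order is meant the Wiberg bond order in the IAO basis, by charge the IAO charge, at B3LYP-D3(BJ)/def2-SVP. The transition state is early in both members. The change stands on C10, next to C4. The bond to ask about now is C4-C3, the one that C4 gives up. C4-C3 at the transition state of the methoxy member, 1.67 Å, is shorter than that bond at the transition state of the bromo member, 1.73 Å. We stay at C4 and read its charge: the charge on C4 at the transition state of the bromo member, -0.17 e, is more positive than that at the transition state of the methoxy member, -0.20 e. We go on to C7-O1 and to the atoms around it: the two members are about the same in the C7-O1 distance, the charge on C7, the charge on O1 and the charge on C3, all at the transition state. Each member then has its own order of events: C7-O1 is further along than C4-C3 at the transition state of the bromo member, and C7-O1 is further along than C4-C3 at the transition state of the methoxy member.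

At the end of the path stand `COc1ccc(Br)c(C)c1` or `COc1ccc(OC)c(C)c1` with carbon dioxide, and the reaction energy in electronic energy between the separate, relaxed molecules of the two sides at ωB97M-V/def2-TZVP//B3LYP-D3(BJ)/def2-SVP in the gas phase for the bromo member, -41.1 kcal/mol, is higher than that for the methoxy member, -42.2 kcal/mol.

Does the C4-C3 distance go along with the barrier in this pair?

In this pair the lower barrier in electronic energy above the reactant at its lowest located minimum at ωB97M-V/def2-TZVP//B3LYP-D3(BJ)/def2-SVP in the gas phase goes with the shorter C4-C3 distance at the transition state.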